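The starting molecule is `CC(C)(C)[CH2:9][C:5](=O)[CH:4]=[N+:3]=[N-:2]`. The carbonyl carbon C5 has two carbon neighbours. One is the methylene carbon C9, which carries a tert-butyl group on its other side. The second is C4, a carbon with one hydrogen that is also joined to N3, and N3 in turn is joined to the terminal nitrogen N2. As drawn, N3 bears a positive formal charge and N2 a negative one.

The products are `CC(C)(C)[CH2:9][CH:4]=[C:5]=O` and `[N:3]#[N:2]`. Reading the labels across, C9 is now attached to C4, and C5 keeps only its oxygen and C4. The new bond is C9-C4. The bond C9-C5 breaks. The bond C4-N3 breaks as well, and the two nitrogen atoms leave as a molecule of their own. In the drawn structures C5-C4 rises to a double bond and N3-N2 to a triple bond.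

Three questions are open. Do the departure of the nitrogen atoms and the shift of the methylene carbon happen in one passage over a single summit? In which sequence do the bonds change? Where on the way does the summit stand, and how high is it?

Two conventions are needed for what comes next. In this text by bond order is meant the Wiberg bond order in the IAO basis, by charge the IAO charge. Also, energies are given in electronic energy at B3LYP-D3(BJ)/def2-SVP in the gas phase, unless something else is named, and a barrier is counted from the minimum at the reactant end of the path.

On the shape of the route, the calculation finds that the path runs in one stage.

The place to look at the start is the triangle of C9, C5 and C4, along with the link from C4 to nitrogen. There, 1% into the stretch of the path in which the bonds change, the electronic energy at B3LYP-D3(BJ)/def2-SVP in the gas phase stands at 17.4 kcal/mol above the minimum at the reactant end of the path; C9-C4 is 2.54 Å long (bond order 0.01), C9-C5 is 1.54 Å long (0.96), C4-N3 is 1.51 Å long (1.13).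

Which link gives way, and when? As for the nitrogen and the migrating carbon, along the path C9-C4 lags behind C4-N3. On the side of the old bond to the carbonyl carbon, along the path C4-N3 changes before C9-C5. In figures, C4-N3 reaches half of its change at 17% of the stretch of the path in which the bonds change.

Where is the summit? According to the computed path, the transition state lies at 39% of that stretch. The atoms to watch there are the same four, and 39% into the stretch of the path in which the bonds change, the electronic energy at B3LYP-D3(BJ)/def2-SVP in the gas phase stands at 43.7 kcal/mol above the minimum at the reactant end of the path; C9-C4 is 2.21 Å long (bond order 0.18), C9-C5 is 1.58 Å long (0.82), C4-N3 is 2.22 Å long (0.20).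

Beyond the summit the interest moves to the methylene carbon and its two partners, C5 and C4. How do its two distances compare once the nitrogen is away? At a later station, 74% into that stretch the energy stands at 29.2 kcal/mol; C9-C4 is 1.85 Å long (bond order 0.64), C9-C5 is 1.90 Å long (0.31), C4-N3 is 2.71 Å long (0.01).

How high is the climb? The path itself has a barrier of 43.7 kcal/mol in electronic energy above the minimum at the reactant end of the path at B3LYP-D3(BJ)/def2-SVP in the gas phase. A single-point energy on the same geometries yields a barrier of 33.4 kcal/mol in electronic energy above the minimum at the reactant end of the path at ωB97M-V/def2-TZVP//B3LYP-D3(BJ)/def2-SVP in the gas phase.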